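`Cn1cc[n:9]c1.C[S+:5](C)[CH3:2]`

How high is the barrier of this step, when the same saddle point seems to carry so many numbers?

Start with the bonds: N9-C2 forms and C2-S5 breaks. Here is the step as drawn: `Cn1cc[n:9]c1.C[S+:5](C)[CH3:2]>>Cn1cc[n+:9]([CH3:2])c1.C[S:5]C`. S5 is the positively charged sulfur of `C[S+:5](C)[CH3:2]`, and it bears three methyl groups; C2 is the carbon of one of them. The molecule `Cn1cc[n:9]c1` has a five-membered ring with two nitrogens. N9 is the ring nitrogen that carries no methyl group. On the right, N9 bears that methyl group and the positive charge, and S5 stands neutral in `CSC` with two methyl groups left. The step drawn here, read from left to right, is a bimolecular transfer of an alkyl group from an onium salt to an azine or azole.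

One saddle point lies between these two sides. What is its height? What becomes of that height when one kind of energy replaces another, when the level of theory is exchanged on the same structures, and when the medium is exchanged? And where does the step end? Each of these needs a fixed convention. Energies are given in electronic energy at ωB97M-V/def2-TZVP//B3LYP-D3(BJ)/ma-def2-SVP (with p functions on hydrogen) in a conductor-like polarizable continuum model of acetonitrile and a barrier is counted from the separated molecules, unless something else is named; the geometries were optimised in that medium too.

On that footing the step has a 23.8 kcal/mol barrier in electronic energy above the separated molecules at ωB97M-V/def2-TZVP//B3LYP-D3(BJ)/ma-def2-SVP (with p functions on hydrogen) in a conductor-like polarizable continuum model of acetonitrile. That is one correct answer to your question, and the others now come in order.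

Zero-point energy is the vibrational energy that a molecule retains even in its lowest vibrational state. With that term in the count, the step shows a 23.9 kcal/mol barrier in electronic energy with zero-point energy above the separated molecules at ωB97M-V/def2-TZVP//B3LYP-D3(BJ)/ma-def2-SVP (with p functions on hydrogen) in a conductor-like polarizable continuum model of acetonitrile. Enthalpy is the next kind, and here the calculation has a 24.4 kcal/mol barrier in enthalpy above the separated molecules at ωB97M-V/def2-TZVP//B3LYP-D3(BJ)/ma-def2-SVP (with p functions on hydrogen) in a conductor-like polarizable continuum model of acetonitrile. Free energy comes next, as a 32.4 kcal/mol barrier in free energy (harmonic, 1 atm) above the separated molecules at ωB97M-V/def2-TZVP//B3LYP-D3(BJ)/ma-def2-SVP (with p functions on hydrogen) in a conductor-like polarizable continuum model of acetonitrile. The treatment of the low modes is the next choice, and it leaves a 34.3 kcal/mol barrier in free energy (low modes after Grimme, 1 atm) above the separated molecules at ωB97M-V/def2-TZVP//B3LYP-D3(BJ)/ma-def2-SVP (with p functions on hydrogen) in a conductor-like polarizable continuum model of acetonitrile. Then comes the standard state, with a 30.5 kcal/mol barrier in free energy (harmonic, 1 M) above the separated molecules at ωB97M-V/def2-TZVP//B3LYP-D3(BJ)/ma-def2-SVP (with p functions on hydrogen) in a conductor-like polarizable continuum model of acetonitrile beside a 32.4 kcal/mol barrier in free energy (low modes after Grimme, 1 M) above the separated molecules at ωB97M-V/def2-TZVP//B3LYP-D3(BJ)/ma-def2-SVP (with p functions on hydrogen) in a conductor-like polarizable continuum model of acetonitrile.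

Now keep the structures and exchange the level. One set of structures, the saddle point and the minima on both sides as optimised at B3LYP-D3(BJ)/ma-def2-SVP (with p functions on hydrogen), gives a barrier in electronic energy above the separated molecules in a conductor-like polarizable continuum model of acetonitrile of 17.4 kcal/mol at B3LYP-D3(BJ)/ma-def2-SVP (with p functions on hydrogen), 19.3 kcal/mol at B3LYP-D3(BJ)/def2-TZVP, 23.5 kcal/mol at M06-2X/def2-TZVP, 21.8 kcal/mol at PBE0-D3(BJ)/def2-TZVP and 23.8 kcal/mol at ωB97M-V/def2-TZVP.

Last comes the medium, in three comparisons. For the first, the barrier, counted from the separated molecules, rises by 17.9 kcal/mol on the way from the gas phase into a conductor-like polarizable continuum model of dichloromethane, at B3LYP-D3(BJ)/ma-def2-SVP (with p functions on hydrogen), both on the geometries optimised in a conductor-like polarizable continuum model of acetonitrile, in electronic energy. For the second, the barrier, counted from the separated molecules, rises by 19.7 kcal/mol on the way from the gas phase into a conductor-like polarizable continuum model of acetonitrile, at B3LYP-D3(BJ)/ma-def2-SVP (with p functions on hydrogen), both on the geometries optimised in a conductor-like polarizable continuum model of acetonitrile, in electronic energy. For the third, the barrier, counted from the separated molecules, rises by 20.1 kcal/mol on the way from the gas phase into a conductor-like polarizable continuum model of water, at B3LYP-D3(BJ)/ma-def2-SVP (with p functions on hydrogen), both on the geometries optimised in a conductor-like polarizable continuum model of acetonitrile, in electronic energy.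

So where does the step end? The path shows a reaction energy of -17.8 kcal/mol in electronic energy between the minima at the two ends of the path at B3LYP-D3(BJ)/ma-def2-SVP (with p functions on hydrogen) in a conductor-like polarizable continuum model of acetonitrile. The step has a reaction energy of -12.7 kcal/mol in electronic energy between the minima at the two ends of the path at ωB97M-V/def2-TZVP//B3LYP-D3(BJ)/ma-def2-SVP (with p functions on hydrogen) in a conductor-like polarizable continuum model of acetonitrile.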